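What can be read off the drawings before any number is asked for? The first reactant, `[CH:4]#[N+:3][O-:1]`, is a chain of three heavy atoms: C4 carries one hydrogen, N3 a formal positive charge, O1 a formal negative charge. The other reactant, `O=C1CC[CH:6]=[C:7]1Br`, is a ring of five carbon atoms with a carbonyl group. C7 sits next to that carbonyl carbon and bears the bromine atom. C6 bears one hydrogen and is joined to a methylene group of the ring.

Which bonds can be made from here? On path 1 the new bonds are C4-C6 and O1-C7, and the product is `O=C1CC[C@@H:6]2[CH:4]=[N:3][O:1][C@:7]12Br`. On path 2 the chain is turned round: the new bonds are C4-C7 and O1-C6, and the product is `O=C1CC[C@H]2ON=C[C@@]12Br`. In each product a second ring of five atoms is fused to the carbon ring, and the bromine atom stands at a ring junction.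

What would one say from the structures alone? The forecaster reasoned that the main orbital interaction would run from the filled orbitals of the three-atom chain to the empty orbital of the enone. It pictured the largest lobe of that empty orbital on C6 and, mistakenly, the largest filled lobe on C4 (in this chain, a nitrile oxide, that lobe lies on the oxygen), so it expected these two carbon atoms to join. The forecaster argued that C7 should accept the slim oxygen end with greater ease than the carbon end. It thought that the bromine atom might soften the preference. The forecaster expected that path 1 would have the lower barrier.

An energy has to come with its convention: the level is ωB97M-V/def2-TZVP//B3LYP-D3(BJ)/def2-SVP in the gas phase and the energies are given in electronic energy, unless something else is named; a barrier is counted from the separated molecules. On the question of which barrier lies where, the blind forecast that path 1 would have the lower barrier does not hold: the barrier in electronic energy above the separated molecules at ωB97M-V/def2-TZVP//B3LYP-D3(BJ)/def2-SVP in the gas phase on path 2, 14.2 kcal/mol, is lower than that on path 1, 16.1 kcal/mol. As to the size of the gap, the blind forecast of 2.5 kcal/mol for the gap by which path 1 would lie below the other, both barriers taken in electronic energy above the separated molecules at ωB97M-V/def2-TZVP//B3LYP-D3(BJ)/def2-SVP in the gas phase, came out 4.4 kcal/mol too large.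

How do the two barriers stand from the common zero? In the calculation, the barrier in electronic energy above the separated molecules at ωB97M-V/def2-TZVP//B3LYP-D3(BJ)/def2-SVP in the gas phase of path 2 lies 1.9 kcal/mol below that of path 1. On that count path 2 is favoured over path 1, of the paths computed.

What happens to the gap at the level of the geometries themselves? There the barrier in electronic energy above the separated molecules at B3LYP-D3(BJ)/def2-SVP in the gas phase on path 1, 10.3 kcal/mol, and that on path 2, 10.3 kcal/mol, are about the same.

Do the products differ in energy as well? For the two sides of the reaction, the reaction energy in electronic energy between the separate, relaxed molecules of the two sides at ωB97M-V/def2-TZVP//B3LYP-D3(BJ)/def2-SVP in the gas phase on path 2, -44.0 kcal/mol, is lower than that on path 1, -42.7 kcal/mol.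

What sets the two saddle points apart? To ask that, the terms have to be fixed: by bond order is meant the Wiberg bond order in the IAO basis, by charge the IAO charge, at B3LYP-D3(BJ)/def2-SVP. Where on the way do the saddle points lie? The computed bond orders say that the transition state is early in both paths. How far have the new bonds come? Side by side, the mean share of their change in bond order that the two forming bonds have made at the transition state of path 1, 26%, and that at the transition state of path 2, 30%, are about the same.

Do the two new bonds of a path share the work evenly? C4-C6 is further along than O1-C7 at the transition state of path 1. Turning the chain round gives another result: at the transition state of path 2, C4-C7 and O1-C6 are about equally far along. Put into one figure for each path, the synchronicity at the transition state of path 1, 0.61, is smaller than that at the transition state of path 2, 0.97.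

Where does the charge sit on the ends of the chain? For the carbon end, the charge on C4 at the transition state of path 1, -0.14 e, is more negative than that at the transition state of path 2, -0.11 e. For the oxygen end, the charge on O1 at the transition state of path 1, -0.28 e, is more positive than that at the transition state of path 2, -0.31 e.

What of the two ring carbons that are attacked? The saddle point of path 1 has C6 with a charge of -0.12 e at the transition state of path 1 and C7 with a charge of -0.12 e. The saddle point of path 2 has C7 with a charge of -0.15 e at the transition state of path 2 and C6 with a charge of -0.07 e.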